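`C[N:7]([C:1](=O)O)/[C:5](N)=[CH:4]\N`

N7 carries a methyl group and the carboxyl carbon C1, and its remaining bond runs to C5; C5 bears an amino group and is double-bonded to C4, which bears another amino group and one hydrogen. The step as drawn is `C[N:7]([C:1](=O)O)/[C:5](N)=[CH:4]\N>>C/[N:7]=[C:5](\N)[CH:4](N)[C:1](=O)O`. The bonds that change in this step: a carbon-carbon bond forms, a carbon-nitrogen bond breaks, a carbon-nitrogen single bond becomes a double bond and a carbon-carbon double bond becomes a single bond; the members of its class, steps that start from one molecule, drawn from two public data sets and recomputed here, share this pattern. For the class it counts which bonds change and which of them share an atom, nothing else in the molecule; no member has more than 10 non-hydrogen atoms. The reactant is an alkene with a nitrogen on each carbon: one amino group on C4, and on C5 both an amino group and the substituted nitrogen N7. The carboxyl group attached to N7 has C1 double-bonded to one oxygen and single-bonded to a hydroxyl oxygen. In this step, C1 exchanges one neighbour for another: the C1-N7 bond breaks and the new C4-C1 bond forms. C5-N7 rises to a double bond, and C4-C5 drops to a single bond. The reacting atoms C1, N7, C5 and C4 form a ring of four atoms at the saddle point. In the product, C4 bears hydrogen, an amino group, the carboxyl group and C5 through four single bonds, and N7, now double-bonded to C5, has the methyl group as its sole substituent. The two barriers told here count from the minimum at the reactant end of the path; in this class one molecule passes through the saddle point; all at B3LYP-D3(BJ)/def2-SVP in the gas phase, the geometries and harmonic frequencies too. Vibrations keep half a quantum each even at absolute zero: the zero-point energy; its change on the way to the saddle point goes into the barrier. For this step the calculation gives 50.8 kcal/mol in electronic energy and 48.7 kcal/mol with zero-point energy: its correction is -2.1 kcal/mol. 194 of this class's steps give a median correction of -2.3 kcal/mol; their middle four fifths span -3.1 kcal/mol to -1.6 kcal/mol; the step told here lies inside that range. For a further step of the class: its electronic barrier less 2.3 kcal/mol, margin 0.8 kcal/mol: enough in at least four of five counted steps. 50.8 kcal/mol less 2.3 kcal/mol leaves 48.5 kcal/mol; computed: 48.7 kcal/mol; the gap, 0.2 kcal/mol, lies inside the margin.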